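Read from the drawn structures, the two reactions differ at a single position. The vinyl member is `C=C/[CH:4]=[N+:1](\C)[CH2-:9].c1coc([C:2]#[CH:5])n1>>C=C[C@@H:4]1[N:1](C)[CH2:9][CH:5]=[C:2]1c1ncco1` and the acetyl member is `C/[N+:1]([CH2-:9])=[CH:4]\[C:7](C)=O.c1coc([C:2]#[CH:5])n1>>C[N:1]1[CH2:9][CH:5]=[C:2](c2ncco2)[C@H:4]1[C:7](C)=O`. In both, the alkyne `[CH:5]#[C:2]c1ncco1` brings a terminal carbon, C5, with its hydrogen, and an inner carbon, C2, with the oxazolyl ring. The other partner brings a chain of three atoms: C9, a methylene end; N1, with its methyl group; and C4, with one hydrogen and the varied group. C4-C2 and C9-C5 form, and these two new bonds close a ring through N1. The varied group sits on C4 itself, an atom that gains a bond: a vinyl group in one member, an acetyl group in the other.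

The forecaster reasoned that an acetyl group would act as a strong acceptor in conjugation with the ylide. The forecaster reasoned that this group would spread electron density from the dipole onto its carbonyl oxygen and stabilize the separated ylide. It reasoned that this stabilization would have to be paid back once C4 became tetrahedral. A vinyl group was thought to raise the filled orbital of the ylide and leave the dipole reactive. The forecaster expected the loss of conjugation at C4 to be cheaper for vinyl than for the carbonyl case. The forecaster expected the vinyl member to have the lower barrier, and it guessed a size for the gap.

Unless the sentence names something else, read every energy as electronic energy at ωB97M-V/def2-TZVP on geometries from B3LYP-D3(BJ)/def2-SVP in the gas phase and every barrier as measured from the separated molecules. The blind forecast that the vinyl member would have the lower barrier holds: the barrier in electronic energy above the separated molecules at ωB97M-V/def2-TZVP//B3LYP-D3(BJ)/def2-SVP in the gas phase for the vinyl member, -3.9 kcal/mol, is lower than that for the acetyl member, 1.0 kcal/mol. As to the size, the blind forecast of 3.0 kcal/mol for the gap by which the vinyl member would lie below the other, both barriers taken in electronic energy above the separated molecules at ωB97M-V/def2-TZVP//B3LYP-D3(BJ)/def2-SVP in the gas phase, came out 1.9 kcal/mol too small, which counts as a hit. For the change on C4, the barrier in electronic energy above the separated molecules at ωB97M-V/def2-TZVP//B3LYP-D3(BJ)/def2-SVP in the gas phase of the vinyl member lies 4.9 kcal/mol below that of the acetyl member.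

The next question concerns the transition state of each member. In the vinyl member the reacting atoms form a ring of five atoms. The acetyl member is s-cis: the carbonyl group on C4 has its oxygen on the same side of its bond to C4 as the double bond C4-N1. Progress along the bonds needs one convention: the bond orders are of Wiberg's kind, in the IAO basis, at B3LYP-D3(BJ)/def2-SVP. The transition state is early in both members.

The group sits on C4, and the bond to ask about next is C4-C2. The two members are about the same in the mean share of their change in bond order that the two forming bonds have made, the share of its change in bond order that C4-C2 has made and the synchronicity, all at the transition state. C9 lies two bonds from C4, and its new bond to C5 is the next question. The share of its change in bond order that C9-C5 has made at the transition state of the acetyl member, 27%, is larger than that at the transition state of the vinyl member, 21%.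

The step ends in `C=C[C@H]1C(c2ncco2)=CCN1C` for the vinyl member and `CC(=O)[C@@H]1C(c2ncco2)=CCN1C` for the acetyl member, each with a five-membered ring. The reaction energy in electronic energy between the separate, relaxed molecules of the two sides at ωB97M-V/def2-TZVP//B3LYP-D3(BJ)/def2-SVP in the gas phase for the vinyl member, -88.3 kcal/mol, is lower than that for the acetyl member, -81.1 kcal/mol. The pair of barriers can also be set side by side where the geometries were obtained, and there the barrier in electronic energy above the separated molecules at B3LYP-D3(BJ)/def2-SVP in the gas phase for the acetyl member, -3.4 kcal/mol, is higher than that for the vinyl member, -6.7 kcal/mol.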